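I start at the reactant end of the path, with the two partners as drawn. Here is the reaction: `COC(=O)[C:2]#[N+:8][N-:9]C.CCC[C:7]#[C:1]C>>CCC[c:7]1[c:2](C(=O)OC)[n:8][n:9](C)[c:1]1C`. The step drawn here, read from left to right, is a 1,3-dipolar cycloaddition of a nitrile imine to an alkyne.

I take the left side one partner at a time. The nitrile imine is `COC(=O)[C:2]#[N+:8][N-:9]C`. C2 carries the ester group. C2 is triple-bonded to N8, and N8 is bonded to N9. N9 carries a methyl group. N8 holds the formal positive charge and N9 the formal negative one. That partner is done.

Now the alkyne, `CCC[C:7]#[C:1]C`. C7 and C1 are joined by the triple bond. C7 carries the propyl chain and C1 carries a methyl group. Each alkyne carbon has one group on it, so neither holds a hydrogen. That partner is done too.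

Now the right side, `CCC[c:7]1[c:2](C(=O)OC)[n:8][n:9](C)[c:1]1C`. I trace the ring atom by atom: C2, N8, N9, C1, C7, and back to C2. The product as drawn has a ring of five atoms. Every group stays on its atom: the ester on C2, a methyl on N9, a methyl on C1, the propyl chain on C7. Two bonds form, and I write them down: C2-C7 and N9-C1. The carbon bearing the ester meets the carbon bearing the propyl chain. The nitrogen bearing a methyl group meets the alkyne carbon bearing the other methyl group.

The drawing stops there. For energies and bond orders I turn to the calculation. Bond orders are Wiberg bond orders in the IAO basis and charges are IAO charges. The setting, unless another is named: electronic energy, B3LYP-D3(BJ)/def2-SVP, the gas phase; a barrier is measured from the complex of the two partners.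

I follow the path by its two forming bonds. I look at the atoms of C2-C7 and N9-C1. 2% into the stretch of the path in which the bonds change, the electronic energy at B3LYP-D3(BJ)/def2-SVP in the gas phase stands at 11.4 kcal/mol above the complex of the two partners; C2-C7 is 2.56 Å long (bond order 0.08), N9-C1 is 2.66 Å long (0.06).

Where does the transition state lie? The transition state lies at 20% of the stretch of the path in which the bonds change. How high is the climb to it? The calculation gives a barrier above the complex of the two partners, in electronic energy at B3LYP-D3(BJ)/def2-SVP in the gas phase that comes to 13.6 kcal/mol. Beside that stands a barrier above the complex of the two partners, in electronic energy at ωB97M-V/def2-TZVP//B3LYP-D3(BJ)/def2-SVP in the gas phase that comes to 14.7 kcal/mol. How far have the two forming bonds come at the transition state? The two forming bonds have made 15% of their change in bond order at the transition state, on average: by that measure (under 40% early, over 60% late) it is early; where it lies on the way, in per cent of the stretch, is another measure. The path runs in one stage.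

Back to C2-C7 and N9-C1 for one more look. 49% into the stretch of the path in which the bonds change, the electronic energy at B3LYP-D3(BJ)/def2-SVP in the gas phase stands at 0.8 kcal/mol below the complex of the two partners; C2-C7 is 1.89 Å long (bond order 0.71), N9-C1 is 2.18 Å long (0.49). The point at 49% of that stretch is not the path's end: its energy stands 103.8 kcal/mol above the minimum at the product end of the path. The calculation puts the step at a reaction energy of -104.6 kcal/mol between the minima at the two ends of the path, in electronic energy at B3LYP-D3(BJ)/def2-SVP in the gas phase.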